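Notes on `C[C:2]1=[CH:10][CH2:8][C:7](c2cc(F)cc(F)c2)=[CH:6][CH2:5]1>>C[c:2]1[cH:10][cH:8][c:7](-c2cc(F)cc(F)c2)[cH:6][cH:5]1.[H][H]`: H8-H5 has to form, and H8-C8 and C5-H5 have to break. That makes one new bond and two broken ones, all of them at hydrogen. No carbon loses a carbon neighbour, and no carbon gains one.

Walk round the ring of the reactant: C2, C10, C8, C7, C6, C5, back to C2. That is six ring atoms, all carbon. C2 carries the methyl group. C7 carries a phenyl group with fluorine at both meta positions. C10-C2 and C6-C7 are the two double bonds as drawn. C5 and C8 are the two methylene carbons, each with two hydrogens; the hydrogens that leave are called H5 on C5 and H8 on C8. Each methylene stands between two double-bonded carbons: C8 between C10 and C7, C5 between C2 and C6.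

C5 and C8 sit across the ring from each other, three bonds apart whichever way round I count. C2 and C7 have the same relation. The two hydrogens that leave therefore start on carbons that share no bond, and they leave as one molecule, `[H][H]`.

Now the other product. Once H5 and H8 are gone, C5 and C8 each keep one hydrogen, and the ring is the six-membered ring of `C[c:2]1[cH:10][cH:8][c:7](-c2cc(F)cc(F)c2)[cH:6][cH:5]1`, with the methyl group and the fluorinated phenyl group para to each other. Neither bond to a substituent stands among the changes. All six ring bonds change order in the same step: C8-C10, C8-C7, C2-C5 and C5-C6 gain double-bond character, while C10-C2 and C6-C7 start as double bonds and end as ring bonds of the product. One molecule goes in and two come out.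

How high is the barrier of this step?

Each number in a solvent rests on single points at the gas-phase geometries, in electronic energy at B3LYP-D3(BJ)/def2-SVP, and is set against the gas phase; the barrier is counted from the minimum at the reactant end of the path; up to 0.5 kcal/mol counts as about the same. The calculation gives this step a barrier of 46.5 kcal/mol in the gas phase. Acetonitrile lowers the barrier by 0.3 kcal/mol in the conductor-like model and leaves it unchanged to the tenth of a kcal/mol in SMD: both count as about the same as in the gas phase. Toluene lowers the barrier by 0.2 kcal/mol in the conductor-like model and raises it by 0.1 kcal/mol in SMD: both count as about the same as in the gas phase. In the conductor-like model the barrier comes out about the same in acetonitrile and in toluene: 0.1 kcal/mol apart. By charge is meant the IAO charge. The named atoms are the ring carbons C2, C5, C6, C7, C8 and C10 and the hydrogens H5 and H8; at them H8-H5 forms, H8-C8 and C5-H5 break, and C8-C10, C8-C7, C2-C5, C5-C6, C10-C2 and C6-C7 change order. The named atoms bear 0.36 e less charge, whatever its sign, at the transition state than at the reactant end of the path. Take 100 steps computed alike whose named atoms bear over 0.10 e less charge, signs aside, at the transition state: acetonitrile in the conductor-like model lowers the barrier in 31 of them, leaves it about the same in 35 and raises it in 34; this step is among the 35 with about the same barrier; in SMD acetonitrile leaves this step's barrier about the same.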